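Student: Which bonds change in this step, and what can I allow for on its barrier when the kind of calculation changes?

Tutor: Let us take it patiently, and begin with the groups on the reacting atoms as drawn in `C[CH2:4][NH:2][CH:5](O)[CH2:6]O>>C/[CH:4]=[NH+:2]/[CH-:5]O.O[CH3:6]`. The steps of its class are taken from two public data sets and computed anew: those in which the same pattern of bonds between the same elements forms, breaks and changes in order. The reactant is a single open chain, and no ring appears anywhere in the drawing. Read it from the left. A methyl group is bonded to C4, and C4 also carries H4 and another hydrogen, so C4 and the methyl group make up an ethyl group on N2. N2 is an amine nitrogen with one hydrogen of its own, bonded to C4 on one side and to C5 on the other. C5 bears a hydroxyl group and one hydrogen, and it is bonded to C6. C6 is a methylene carbon that bears a second hydroxyl group at the end of the chain. The reacting atoms therefore run in a row: C4, N2, C5, C6, with H4 on C4, at the opposite end of the row from C6. Now the changes. C5-C6 breaks, and the chain parts into two molecules. C4-H4 breaks as well, and C6-H4 forms: H4 passes from C4 to C6, across the two atoms that stand between them. Each hydroxyl group stays on its own carbon, and the methyl group stays on C4. C6, now bearing the former H4, leaves as methanol. In the other product, C4 and N2 are joined by a double bond, N2 bears a formal positive charge, and C5 bears a formal negative charge.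

Counted from the minimum at the reactant end of the path: electronic energies, gas phase, geometries from B3LYP-D3(BJ)/def2-SVP throughout. 82.9 kcal/mol at M06-2X/def2-TZVP, 83.2 kcal/mol at ωB97M-V/def2-TZVP: this step's barrier moves by +0.3 kcal/mol between the two. Of its class 79 steps are computed alike: for them that move has a median of +0.4 kcal/mol, and eight of ten lie between -0.1 kcal/mol and +0.8 kcal/mol: this step lies inside that span. Between M06-2X/def2-TZVP and ωB97M-V/def2-TZVP the class's median move is small, +0.4 kcal/mol: on a next step of this class computed alike it is the allowance that counts: 0.5 kcal/mol around the barrier at M06-2X/def2-TZVP with the median added, as in eight of ten or more of these steps. For this step the sum is 83.3 kcal/mol and the barrier at ωB97M-V/def2-TZVP 83.2 kcal/mol: 0.1 kcal/mol apart, within the allowance; without the median added the miss is 0.3 kcal/mol; this step is one of the 79 steps counted.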